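Question: describe the path of the step `c1ccc([C:3]2([C:6](=[O:9])[N-:1][Br:8])CC2)cc1>>c1ccc([C:3]2([N:1]=[C:6]=[O:9])CC2)cc1.[Br-:8]` from its reactant end to its product end, giving the position of the transition state, the barrier and the sequence of the bond changes.

Answer: C3-N1 forms, C3-C6 breaks and N1-Br8 breaks. The step drawn here, read from left to right, is a Hofmann rearrangement of an N-haloamide anion to an isocyanate and a halide ion. In the anion `[O:9]=[C:6]([N-:1][Br:8])[C:3]1(c2ccccc2)CC1`, C3 belongs to a three-membered carbon ring and carries a phenyl group and the carbonyl carbon C6. C6 is double-bonded to O9 and single-bonded to N1, and N1 bears the negative charge and Br8. In the neutral product `[O:9]=[C:6]=[N:1][C:3]1(c2ccccc2)CC1`, C3 stands on N1, and C6 is bonded to N1 and O9 alone. C6-N1 rises to a double bond. Br8 departs as the bromide ion `[Br-:8]`, which now bears the negative charge. The atoms at the centre of the change are C3, C6, N1 and Br8, while O9 stays on C6, and the ring and the phenyl group stay on C3 on both sides of the arrow.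

Throughout, what follows is electronic energy at B3LYP-D3(BJ)/ma-def2-SVP (with p functions on hydrogen) in a conductor-like polarizable continuum model of water, with each barrier counted from the minimum at the reactant end of the path, wherever nothing else is named; the geometries were optimised in that medium too. Likewise, the bond orders are of Wiberg's kind, in the IAO basis and the charges are IAO charges. The path runs in one stage.

Where does the transition state lie? 35% of the stretch of the path in which the bonds change lies before the transition state. N1 is the atom to look at, with its bonds to C3 and Br8: 35% of the way along the stretch of the path in which the bonds change, the electronic energy at B3LYP-D3(BJ)/ma-def2-SVP (with p functions on hydrogen) in a conductor-like polarizable continuum model of water lies 13.7 kcal/mol above the minimum at the reactant end of the path; C3-N1 measures 2.05 Å (bond order 0.27), C3-C6 measures 1.69 Å (0.59), N1-Br8 measures 2.57 Å (0.32).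

How high is the barrier? The climb comes out as a 13.7 kcal/mol barrier at B3LYP-D3(BJ)/ma-def2-SVP (with p functions on hydrogen) in a conductor-like polarizable continuum model of water, in electronic energy, above the minimum at the reactant end of the path. Beside it stands a 17.8 kcal/mol barrier at ωB97M-V/def2-TZVP//B3LYP-D3(BJ)/ma-def2-SVP (with p functions on hydrogen) in a conductor-like polarizable continuum model of water, in electronic energy, above the minimum at the reactant end of the path.

How far have the three bonds come at the transition state? The three forming and breaking bonds have made 42% of their change in bond order at the transition state, on average: by that measure (under 40% early, over 60% late) it is central; where it lies on the way, in per cent of the stretch, is another measure.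

Do the bonds change together or one after the other? Along the path N1-Br8 changes before C3-N1.

Where on the stretch does each bond reach the midpoint of its change? N1-Br8 reaches half of its change at 29% of the stretch of the path in which the bonds change; C3-C6 reaches half of its change at 44% of that stretch; C3-N1 reaches half of its change at 51% of that stretch.

Then look at C3, which has C6 on one side of the arrow and N1 on the other, and at Br8: 98% of the way along the stretch of the path in which the bonds change, the electronic energy at B3LYP-D3(BJ)/ma-def2-SVP (with p functions on hydrogen) in a conductor-like polarizable continuum model of water lies 27.0 kcal/mol below the minimum at the reactant end of the path; C3-N1 measures 1.49 Å (bond order 0.87), C3-C6 measures 2.16 Å (0.05), N1-Br8 measures 3.17 Å (0.01).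

From the point at 98% of that stretch the energy has 15.2 kcal/mol yet to fall to the minimum at the product end of the path. The step has a reaction energy of -42.2 kcal/mol at B3LYP-D3(BJ)/ma-def2-SVP (with p functions on hydrogen) in a conductor-like polarizable continuum model of water, in electronic energy, between the minima at the two ends of the path.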